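`[CH:4]#[N+:6][CH2-:1].N#CC[CH:7]=[CH2:8]>>N#CC[C@@H:7]1[CH2:1][N:6]=[CH:4][CH2:8]1`

`[CH:4]#[N+:6][CH2-:1].CC(=O)O[CH:7]=[CH2:8]>>CC(=O)O[C@@H:7]1[CH2:1][N:6]=[CH:4][CH2:8]1`

Read from left to right, both reactions drawn here are of one class: each is a 1,3-dipolar cycloaddition of a nitrile ylide to an alkene.

The ylide is the same in both reactions: a chain of three atoms, with the carbon C4 at one end, N6 with its plus charge in the middle, and the methylene carbon C1 with its minus charge at the other end. Each alkene has a terminal methylene carbon, C8, double-bonded to C7, and C7 carries one hydrogen and one substituent. In both reactions two bonds form, C4-C8 and C1-C7, C4-N6 drops from a triple to a double bond, and C8-C7 drops to a single bond. The one change is the substituent on C7, an atom that gains a bond. In the cyanomethyl member the alkene is allyl cyanide, and C7 carries a methylene group bearing the cyano group. In the acetoxy member the alkene is vinyl acetate, and C7 carries the acetate group through its oxygen. Each product is a five-membered ring of four carbons and one nitrogen, with a carbon-nitrogen double bond in the ring.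

At 1.0 kcal/mol or less a gap counts as too close to call; electronic energy and the level B3LYP-D3(BJ)/def2-SVP apply to every barrier here; for either member a barrier is the height above the separated molecules; both media use one set of geometries, optimised in the gas phase.

The cyanomethyl member comes to a barrier of 3.2 kcal/mol in the gas phase, the acetoxy member to one of 4.8 kcal/mol, a gap of 1.6 kcal/mol with the cyanomethyl member as the lower.

The cyanomethyl member's barrier stands at 4.6 kcal/mol and the acetoxy member's at 5.9 kcal/mol in a conductor-like polarizable continuum model of toluene; the cyanomethyl member's is the lower by 1.3 kcal/mol.

With the change of medium the cyanomethyl member's barrier moves by +1.4 kcal/mol and the acetoxy member's by +1.1 kcal/mol: the gap (the acetoxy member's barrier less the cyanomethyl member's) goes from +1.6 kcal/mol to +1.3 kcal/mol and so moves by 0.3 kcal/mol.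

Over 84 counted pairs, made of 96 reactions of this class, the sizes of the moves have these medians: 1.1 kcal/mol for a barrier, 0.3 kcal/mol for a gap; for eight of ten gaps the move is 0.5 kcal/mol or less; taken over the 57 pairs whose gap is called in the gas phase: the same order in the conductor-like model of toluene in 55, the other order in none, too close to call in 2; the class's count takes in this pair too.

For a further pair of this class, the gap in the conductor-like model of toluene is usually found within 0.5 kcal/mol of the gap in the gas phase; a barrier by itself moves by 1.1 kcal/mol in the median, at least twice as far as a gap (0.3 kcal/mol); these numbers leave aside how near the continuum model comes to the truth.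

This pair's gap moves by 0.3 kcal/mol, within the allowance of 0.5 kcal/mol; the pair's order holds: the cyanomethyl member has the lower barrier in the gas phase and in the conductor-like model of toluene.

How often such an estimate holds was counted on some computed cases of the class; for further cases it may hold less often.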